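The ring in which the bonds change has five atoms, and the labels in `COC(=O)[C:1]#[N+:6][N-:9]C.CCC[C:3]#[N:8]>>CCC[c:3]1[n:9](C)[n:6][c:1](C(=O)OC)[n:8]1` pick them out. C1, N6 and N9 belong to `C[N-:9][N+:6]#[C:1]C(=O)OC`; C3 and N8 belong to `CCC[C:3]#[N:8]`. C1 carries the ester group, C3 the propyl chain and N9 the methyl group. Two bonds form, C1-N8 and N9-C3, and they close the ring.

The step drawn here, read from left to right, is a 1,3-dipolar cycloaddition of a nitrile imine to a nitrile.

How high is the barrier of this step, and how does its number depend on the kind of energy, the level and the medium?

To begin with one convention: the level is ωB97M-V/def2-TZVP//B3LYP-D3(BJ)/def2-SVP in the gas phase and the energies are given in electronic energy, unless something else is named; a barrier is counted from the separated molecules. The saddle point of the step has a 9.5 kcal/mol barrier in electronic energy above the separated molecules at ωB97M-V/def2-TZVP//B3LYP-D3(BJ)/def2-SVP in the gas phase.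

What happens to this number as the kind of energy changes? Zero-point energy is the vibrational energy that a molecule keeps even at absolute zero. Counting it, the step has a 9.9 kcal/mol barrier in electronic energy with zero-point energy above the separated molecules at ωB97M-V/def2-TZVP//B3LYP-D3(BJ)/def2-SVP in the gas phase.

Enthalpy comes next, and the calculation has a 9.8 kcal/mol barrier in enthalpy above the separated molecules at ωB97M-V/def2-TZVP//B3LYP-D3(BJ)/def2-SVP in the gas phase.

With free energy, the saddle point stands at the top of a 21.8 kcal/mol barrier in free energy (harmonic, 1 atm) above the separated molecules at ωB97M-V/def2-TZVP//B3LYP-D3(BJ)/def2-SVP in the gas phase. The treatment of the low modes then leads to a 22.9 kcal/mol barrier in free energy (low modes after Grimme, 1 atm) above the separated molecules at ωB97M-V/def2-TZVP//B3LYP-D3(BJ)/def2-SVP in the gas phase.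

The standard state is the last choice of this kind. The harmonic treatment now gives a 19.9 kcal/mol barrier in free energy (harmonic, 1 M) above the separated molecules at ωB97M-V/def2-TZVP//B3LYP-D3(BJ)/def2-SVP in the gas phase. The low-mode treatment gives a 21.0 kcal/mol barrier in free energy (low modes after Grimme, 1 M) above the separated molecules at ωB97M-V/def2-TZVP//B3LYP-D3(BJ)/def2-SVP in the gas phase.

What do other levels make of the same structures? On the geometries optimised at B3LYP-D3(BJ)/def2-SVP, the saddle point's and those of the minima on both sides, the barrier in electronic energy above the separated molecules in the gas phase comes to 5.0 kcal/mol at B3LYP-D3(BJ)/def2-SVP, 8.4 kcal/mol at M06-2X/6-31G(d), 10.2 kcal/mol at ωB97X-D/6-311+G(d,p), 7.9 kcal/mol at ωB97X-D/def2-SVP and 9.5 kcal/mol at ωB97M-V/def2-TZVP.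

Each of the others can be set beside the geometry's own level. Set against B3LYP-D3(BJ)/def2-SVP, M06-2X/6-31G(d)//B3LYP-D3(BJ)/def2-SVP raises the barrier, counted from the separated molecules, by 3.4 kcal/mol, both in electronic energy in the gas phase. Likewise, set against B3LYP-D3(BJ)/def2-SVP, ωB97X-D/def2-SVP//B3LYP-D3(BJ)/def2-SVP raises the barrier, counted from the separated molecules, by 2.9 kcal/mol, both in electronic energy in the gas phase. For the third, set against B3LYP-D3(BJ)/def2-SVP, ωB97X-D/6-311+G(d,p)//B3LYP-D3(BJ)/def2-SVP raises the barrier, counted from the separated molecules, by 5.2 kcal/mol, both in electronic energy in the gas phase.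

What does a surrounding continuum do to the barrier? Two solvents appear, each with two models. Going from the gas phase to a conductor-like polarizable continuum model of acetonitrile at B3LYP-D3(BJ)/def2-SVP, in electronic energy, raises the barrier, counted from the separated molecules, by 3.3 kcal/mol. With the second model of that solvent, going from the gas phase to the SMD (solvation model based on density) continuum model of acetonitrile at B3LYP-D3(BJ)/def2-SVP, in electronic energy, raises the barrier, counted from the separated molecules, by 3.1 kcal/mol. Turning to the other solvent, going from the gas phase to a conductor-like polarizable continuum model of toluene at B3LYP-D3(BJ)/def2-SVP, in electronic energy, raises the barrier, counted from the separated molecules, by 1.9 kcal/mol. Its second model completes the set: going from the gas phase to the SMD (solvation model based on density) continuum model of toluene at B3LYP-D3(BJ)/def2-SVP, in electronic energy, raises the barrier, counted from the separated molecules, by 1.4 kcal/mol.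

Where does the step lead? The product is `CCCc1nc(C(=O)OC)nn1C`.

The step has a reaction energy in electronic energy between the minima at the two ends of the path at ωB97M-V/def2-TZVP//B3LYP-D3(BJ)/def2-SVP in the gas phase that comes to -76.2 kcal/mol.

The geometry's own level has a reaction energy in electronic energy between the minima at the two ends of the path at B3LYP-D3(BJ)/def2-SVP in the gas phase that comes to -70.8 kcal/mol.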